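`FC(F)(F)/[N:8]=[CH:7]/[CH:2]=[CH:4]\[CH3:9]`

A: N8 carries a trifluoromethyl group, and C9 is a methyl group at the far end of the chain, on C4: `FC(F)(F)/[N:8]=[CH:7]/[CH:2]=[CH:4]\[CH3:9]>>FC(F)(F)[NH:8]/[CH:7]=[CH:2]\[CH:4]=[CH2:9]`.

B: What changes along that chain?

A: The H9-C9 bond breaks and H9-N8 forms. C7-N8 drops to a single bond, C2-C7 rises to a double bond, C4-C2 drops to a single bond and C9-C4 rises to a double bond. The trifluoromethyl group stays on N8.

The step drawn here, read from left to right, is a [1,5] sigmatropic shift of hydrogen from a methyl group, cis to the imine carbon and facing the lone pair of nitrogen, to the nitrogen of a 1-azadiene, giving a dienamine.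

B: What would a forecaster make of the climb, from the structures alone?

A: The forecaster judged the reorganisation of bonds to be demanding. It expected nitrogen in place of a terminal carbon to help only a little. It assumed that the lone pair would stay outside the cycle of electrons. It reasoned that the trifluoromethyl group would make nitrogen a poorer hydrogen acceptor and push the barrier up.

B: And the far side of the step?

A: The forecaster reasoned that a conjugated imine should lie below its enamine tautomer. It expected the product to gain from its conjugated diene and from donation by the lone pair. It thought the trifluoromethyl group would weaken that donation. It concluded that the product should lie above the reactant.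

B: How high is the saddle point, then?

A: Energies are given in electronic energy at ωB97M-V/def2-TZVP//B3LYP-D3(BJ)/def2-SVP in the gas phase and a barrier is counted from the reactant at its lowest located minimum, unless something else is named. The calculation gives a 31.4 kcal/mol barrier above the reactant at its lowest located minimum, in electronic energy at ωB97M-V/def2-TZVP//B3LYP-D3(BJ)/def2-SVP in the gas phase.

The blind forecast of 34.0 kcal/mol for the barrier in electronic energy above the reactant at its lowest located minimum at ωB97M-V/def2-TZVP//B3LYP-D3(BJ)/def2-SVP in the gas phase turned out 2.6 kcal/mol too high.

B: From what other starting point can that climb be counted?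

A: The path has a start of its own, and from there the same saddle point shows a 29.4 kcal/mol barrier above the minimum at the reactant end of the path, in electronic energy at ωB97M-V/def2-TZVP//B3LYP-D3(BJ)/def2-SVP in the gas phase.

B: What do other levels make of the same geometries?

A: One set of structures, the saddle point and the minima on both sides as optimised at B3LYP-D3(BJ)/def2-SVP, gives a barrier in electronic energy above the reactant at its lowest located minimum in the gas phase of 27.5 kcal/mol at B3LYP-D3(BJ)/def2-SVP, 29.9 kcal/mol at B3LYP-D3(BJ)/def2-TZVP, 30.6 kcal/mol at M06-2X/6-311+G(d,p), 32.5 kcal/mol at M06-2X/6-31G(d) and 31.4 kcal/mol at ωB97M-V/def2-TZVP.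

B: Set against the level of the geometry itself?

A: In electronic energy in the gas phase, the change from B3LYP-D3(BJ)/def2-SVP to B3LYP-D3(BJ)/def2-TZVP//B3LYP-D3(BJ)/def2-SVP raises the barrier, counted from the reactant at its lowest located minimum, by 2.4 kcal/mol.

B: And the remaining two levels?

A: First, in electronic energy in the gas phase, the change from B3LYP-D3(BJ)/def2-SVP to M06-2X/6-311+G(d,p)//B3LYP-D3(BJ)/def2-SVP raises the barrier, counted from the reactant at its lowest located minimum, by 3.1 kcal/mol. Then, in electronic energy in the gas phase, the change from B3LYP-D3(BJ)/def2-SVP to M06-2X/6-31G(d)//B3LYP-D3(BJ)/def2-SVP raises the barrier, counted from the reactant at its lowest located minimum, by 5.0 kcal/mol.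

B: Where does the step lead?

A: The path closes with a reaction energy of 1.8 kcal/mol between the minima at the two ends of the path, in electronic energy at ωB97M-V/def2-TZVP//B3LYP-D3(BJ)/def2-SVP in the gas phase. The geometry's own level has a reaction energy of 2.0 kcal/mol between the minima at the two ends of the path, in electronic energy at B3LYP-D3(BJ)/def2-SVP in the gas phase. Next comes a reaction energy of 3.3 kcal/mol between the reactant and the product, each at its lowest located minimum, in electronic energy at ωB97M-V/def2-TZVP//B3LYP-D3(BJ)/def2-SVP in the gas phase.

The blind forecast of 4.0 kcal/mol for the reaction energy in electronic energy between the reactant and the product, each at its lowest located minimum at ωB97M-V/def2-TZVP//B3LYP-D3(BJ)/def2-SVP in the gas phase turned out 0.7 kcal/mol too high, which counts as a hit.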